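Look with me at the labelled reaction: `CO[C@H:1]1[C:2](=O)[CH:9]=[C:3]1OC(C)=O>>CO/[CH:1]=[C:3](/OC(C)=O)[CH:9]=[C:2]=O`. What sits on each atom of the ring? On C1 you find a methoxy group and one hydrogen, and C1 is the stereocentre of the reactant. One neighbour of C1 is C2, the ring carbonyl carbon, with its oxygen doubly bound. The other neighbour of C1 is C3, which carries an acetoxy group through its oxygen. C9 bears one hydrogen and links the two: a double bond joins it to C3, and a single bond joins it to C2. How large is the ring? Count C1, C2, C9 and C3 and you are back at the start: four atoms, a cyclobutenone.

Now cross the arrow. What has changed? The ring is gone, and C1 and C2 share no bond on the right-hand side. So C2-C1 breaks. Look next at C2: it keeps its oxygen, and C2-C9 rises to a double bond, so C9, C2 and that oxygen make up a ketene end. At the other end of the chain, C3-C1 rises to a double bond, and C9-C3 drops to a single bond. Where has the methoxy group gone? Nowhere: it stays on C1, which keeps its hydrogen as well. The acetoxy group stays on C3. Nothing is added and nothing leaves, so one molecule goes in and one comes out, with the same atoms on both sides of the arrow. You can now trace the open chain yourself: C1 with its methoxy group, then C3 with its acetoxy group, then C9, then C2 and the oxygen. How high is the barrier to this ring opening?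

No structure was relaxed in a solvent: each number there rests on single points at the gas-phase geometries and is set against the gas phase; energies are electronic, at B3LYP-D3(BJ)/def2-SVP, the barrier counted from the minimum at the reactant end of the path; 0.5 kcal/mol or less counts as about the same. The calculation gives this ring opening a barrier of 30.2 kcal/mol in the gas phase. With the conductor-like model, acetonitrile raises the barrier by 1.8 kcal/mol; toluene raises it by 1.0 kcal/mol. With SMD, acetonitrile raises the barrier by 2.3 kcal/mol; toluene raises it by 1.5 kcal/mol. Which of the two continuum models is used, the conductor-like one or SMD, moves the barrier by no more than 0.5 kcal/mol for either solvent. The charges are IAO charges. The labelled atoms are C1, C2, C3 and C9, the carbons of the ring as drawn: C2-C1 breaks, C2-C9 rises to a double bond, C3-C1 rises to a double bond and C9-C3 drops to a single bond. The labelled atoms bear about as much charge, whatever its sign, at the transition state as at the reactant end of the path: within 0.10 e. Of every 100 of the 8,461 steps computed alike whose labelled atoms bear about as much charge, signs aside, at the transition state, within 0.10 e, acetonitrile in the conductor-like model lowers the barrier in 54, leaves it about the same in 33 and raises it in 13: this step is one of the 13 with the higher barrier; in SMD acetonitrile raises this step's barrier.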